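At the reactant end of the path, before any bond has started to change, there are just two molecules to look at, a ketene that carries a bromine and butanal: `O=[C:2]=[CH:5]Br.CCC[CH:8]=[O:3]>>CCC[C@H:8]1[C@@H:5](Br)[C:2](=O)[O:3]1`. As drawn, from left to right, this step is a [2+2] cycloaddition of a ketene with a carbonyl compound to a beta-lactone.

Take the ketene. Its two labelled carbons are C2 and C5, joined by a double bond. C2 is the central carbon of the ketene: it has that double bond to C5 on one side, a double bond to an unlabelled oxygen on the other, and no hydrogen. C5 is the outer carbon, and it bears one hydrogen and the bromine. Now the aldehyde. C8 is its carbonyl carbon, bearing one hydrogen and a straight propyl chain, and O3 is its carbonyl oxygen. The propyl chain has no labelled atom, and as drawn none of its bonds changes.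

Reading across to the product, two bonds form. C5-C8 is a new carbon-carbon bond, and it joins the bromine-bearing carbon of the ketene to the carbonyl carbon of the aldehyde. C2-O3 is a new carbon-oxygen bond, and it joins the central carbon of the ketene to the aldehyde oxygen. No bond breaks outright in the drawing. C5-C2 drops to a single bond, and C8-O3 drops to a single bond. The unlabelled oxygen stays on C2 as a carbonyl oxygen.

The product is drawn with a four-membered ring made of three carbons and one oxygen. Going round it, one passes C2, C5, C8 and O3 and comes back to C2, so C2 and O3 now form an ester link inside the ring. C5 still bears its hydrogen and the bromine, and C8 still bears its hydrogen and the propyl chain, so the bromine and the propyl chain stand on neighbouring ring carbons. C5 and C8 each carry four different groups in the product, and both are drawn with a defined configuration. For anyone counting atoms on the drawing, every atom of both molecules ends up in the one product, and nothing is lost along the way.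

Counted from the complex of the two partners, the energies are electronic, at B3LYP-D3(BJ)/def2-SVP in the gas phase; how far a bond has come is measured by the share made of its change in Wiberg bond order from end to end of the path. 23.4 kcal/mol up to the saddle point, -30.9 kcal/mol from end to end of the path. At the saddle point C5-C8 measures 2.53 Å (bond order 0.28) and C2-O3 measures 1.57 Å (bond order 0.65). At the saddle point the two forming bonds have come 45% of their way on the mean; its class, 342 steps computed alike, has a median of 34%, with eight of ten from 29% to 41%: this step lies over the upper end of that span. Halved at the median of their reaction energies, -30.7 kcal/mol, these steps show a median of 32% at the saddle points of the more downhill half and of 36% in the other half: 4 points apart, the more downhill half the less far along, but step by step the tie is weak (a correlation of +0.33 between reaction energy and progress; under +0.50): in this class the two halves do not part clearly; this step is of the more downhill half. Three classes, computed alike and ordered by their median reaction energies, each with that median and, behind it, the median of how far the bonds have come at its saddle points: 45 steps of the kind an addition of a singlet carbene to an alkyne (a cyclopropene forms): -66.8 kcal/mol, 26%; this step's own class, 342 steps: -30.7 kcal/mol, 34%; 152 steps of the kind a [1,5]-sigmatropic shift of a silyl group around a cyclopentadiene ring: +1.4 kcal/mol, 51%. Within 7 points of the median of this step's class: there lie eight of ten or more of its steps, and so much a next step of the class has to allow for.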